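Question: which bonds does the step below make and change, and how is its reaction energy corrected from one kind of energy to the other?

In the azimine `COC(=O)[N-:5]/[N+:1](C)=[N:6]/C`, N5 bears a methoxycarbonyl group and a formal negative charge, N1 bears a methyl group and a formal positive charge, and N6, double-bonded to N1, bears a methyl group as well. In the alkyne `C1CC1[C:8]#[CH:3]`, C8 bears a cyclopropyl group, C3 bears a hydrogen atom, and the two carbons share a triple bond. One molecule stands on the product side: `COC(=O)[N:5]1[N:1](C)[N:6](C)[C:8](C2CC2)=[CH:3]1`. As drawn, from left to right, this step is a 1,3-dipolar cycloaddition of an azimine to an alkyne.

The azimine brings the three-nitrogen chain N5, N1, N6, and the alkyne brings C8 and C3. Two bonds form: N6-C8 joins the methyl-bearing end of the chain to the cyclopropyl-bearing carbon, and N5-C3 joins the methoxycarbonyl-bearing end to the hydrogen-bearing carbon. The product holds a ring of five atoms: N5, N1, N6, C8 and C3. No bond breaks as drawn: N6-N1 drops to a single bond, and C8-C3 drops from a triple to a double bond. The product is drawn without formal charges.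

In this class two molecules become one; everything here is at B3LYP-D3(BJ)/def2-SVP in the gas phase, the geometries and harmonic frequencies too; both reaction energies are taken between the separate, relaxed molecules of the two sides, the reactant side's energy being taken off the product side's; each species counts as an ideal gas at 1 atm, 298.15 K. The correction of this step is +17.7 kcal/mol: its reaction energy is -64.7 kcal/mol in electronic energy and -47.0 kcal/mol in free energy. By itself the entropy term is +14.5 kcal/mol: of two molecules' translation and rotation only one molecule's is left in the product; beside the entropy term stands +3.2 kcal/mol of zero-point energy and thermal enthalpy. Class aside, over 22,021 computed steps in which two molecules become one, none larger than 28 non-hydrogen atoms, +18.1 kcal/mol is the median correction, and from +16.1 kcal/mol to +19.7 kcal/mol lie four in five; where no class is known, add 18.1 kcal/mol to the electronic reaction energy and keep a margin of 2.0 kcal/mol. That margin comes from the classes counted, most of them cycloadditions, and does not hold for every class: many steps that join two molecules add only about 15 kcal/mol. The 413 steps counted for this class have their median correction at +17.3 kcal/mol, and four in five of the corrections lie between +15.5 kcal/mol and +18.9 kcal/mol; the step told here stands inside that range. The finer rule puts the reaction energy in free energy of a further step of the class at its electronic reaction energy plus 17.3 kcal/mol, margin 1.8 kcal/mol, that range's farthest reach from its median; neither margin says how accurate a reaction energy is at this level: each measures the spread of the correction. On this step, by the count of molecules alone, -64.7 kcal/mol plus 18.1 kcal/mol gives -46.6 kcal/mol, 0.4 kcal/mol from the computed -47.0 kcal/mol: inside the count's margin of 2.0 kcal/mol. With the class's median instead, -64.7 kcal/mol plus 17.3 kcal/mol makes -47.4 kcal/mol, 0.4 kcal/mol away from the computed -47.0 kcal/mol, inside the class's margin of 1.8 kcal/mol; the two estimates are equally close.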